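Given `CS(=O)(=O)[N:5]=[N+:8]=[N-:3]` and `CO[C:4](OC)=[CH2:6]`, which azide nitrogen goes to the carbon carrying the two methoxy groups, N5 or N3?

N5 bears the methanesulfonyl group and N3 is the bare terminal nitrogen, so the two azide ends are different. C4 bears both methoxy groups and C6 is a methylene end, so the two alkene ends are different too. That leaves two ways to pair the ends.

One pairing is drawn `CS(=O)(=O)[N:5]=[N+:8]=[N-:3].CO[C:4](OC)=[CH2:6]>>CO[C:4]1(OC)[N:5](S(C)(=O)=O)[N:8]=[N:3][CH2:6]1`: N5-C4 forms and N3-C6 forms. This is the path named substituted carbon at substituted nitrogen. The other is drawn `CS(=O)(=O)[N:5]=[N+:8]=[N-:3].CO[C:4](OC)=[CH2:6]>>CO[C:4]1(OC)[N:3]=[N:8][N:5](S(C)(=O)=O)[CH2:6]1`: N5-C6 forms and N3-C4 forms. This is the path named substituted carbon at terminal nitrogen.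

Common ground: either way the product is a ring of five atoms, made of C4, C6, N3, N8 and N5, with N8 between the two azide ends. On both paths N5-N8 drops to a single bond and C4-C6 drops to a single bond. The difference lies in the connections: in `CO[C:4]1(OC)[CH2:6][N:3]=[N:8][N:5]1S(C)(=O)=O` N5 is bonded to C4, and in `CO[C:4]1(OC)[CH2:6][N:5](S(C)(=O)=O)[N:8]=[N:3]1` N5 is bonded to C6 and N3 to C4.

Open questions for these notes: how far have the forming bonds come at each transition state, how high is each barrier, and what goes along with the barriers?

Bookkeeping: bond orders are Wiberg bond orders in the IAO basis and charges are IAO charges, at B3LYP-D3(BJ)/def2-SVP. As for where the saddle points sit on their paths, the transition state is early in both paths.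

Now the pairing of N5 with C4. On average the two forming bonds stand at 21% of their change in bond order at the transition state of the substituted carbon at substituted nitrogen path. Between its two forming bonds, at the transition state of the substituted carbon at substituted nitrogen path, N3-C6 is further along than N5-C4.

Now the pairing of N5 with C6. On average the two forming bonds stand at 37% of their change in bond order at the transition state of the substituted carbon at terminal nitrogen path.

How evenly do the two forming bonds share the work on each path? The synchronicity at the transition state of the substituted carbon at substituted nitrogen path, 0.41, is smaller than that at the transition state of the substituted carbon at terminal nitrogen path, 0.92.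

Next, the heights of the two saddle points. Energies are given in electronic energy at ωB97M-V/def2-TZVP//B3LYP-D3(BJ)/def2-SVP in the gas phase and a barrier is counted from the separated molecules, unless something else is named. Going from the substituted carbon at substituted nitrogen path to the substituted carbon at terminal nitrogen path raises the barrier in electronic energy above the separated molecules at ωB97M-V/def2-TZVP//B3LYP-D3(BJ)/def2-SVP in the gas phase by 17.9 kcal/mol, from 9.7 kcal/mol to 27.6 kcal/mol. The substituted carbon at substituted nitrogen path is favoured over the substituted carbon at terminal nitrogen path, of the paths computed. For comparison, the barrier in electronic energy above the separated molecules at B3LYP-D3(BJ)/def2-SVP in the gas phase on the substituted carbon at substituted nitrogen path, 0.7 kcal/mol, is lower than that on the substituted carbon at terminal nitrogen path, 18.1 kcal/mol. At the far end of each path, the reaction energy in electronic energy between the separate, relaxed molecules of the two sides at ωB97M-V/def2-TZVP//B3LYP-D3(BJ)/def2-SVP in the gas phase on the substituted carbon at terminal nitrogen path, -29.9 kcal/mol, is lower than that on the substituted carbon at substituted nitrogen path, -27.8 kcal/mol.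

What do the saddle points look like in charge? The charge on N5 at the transition state of the substituted carbon at terminal nitrogen path, -0.45 e, is more positive than that at the transition state of the substituted carbon at substituted nitrogen path, -0.57 e. At the other azide end, the charge on N3 at the transition state of the substituted carbon at terminal nitrogen path, -0.19 e, is more negative than that at the transition state of the substituted carbon at substituted nitrogen path, -0.11 e. On the alkene side, the pairing of N5 with C4 has 0.44 e on C4 at the transition state of the substituted carbon at substituted nitrogen path and -0.40 e on C6. The pairing of N5 with C6 has 0.39 e on C4 at the transition state of the substituted carbon at terminal nitrogen path and -0.32 e on C6.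

Does the share of bond-order change made at the transition state go along with the barrier here?

In this pair the lower barrier in electronic energy above the separated molecules at ωB97M-V/def2-TZVP//B3LYP-D3(BJ)/def2-SVP in the gas phase goes with the smaller mean share of their change in bond order that the two forming bonds have made at the transition state.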